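`Cl[c:8]1nc[cH:5][n:3][n:7]1.COc1cccc(C[C:1]#[CH:2])c1`

The bonds to make are C8-C2 and C5-C1, and the bonds to break are C8-N7 and N3-C5, in `Cl[c:8]1nc[cH:5][n:3][n:7]1.COc1cccc(C[C:1]#[CH:2])c1>>COc1cccc(C[c:1]2[cH:5]cn[c:8](Cl)[cH:2]2)c1.[N:3]#[N:7]`. The step drawn here, read from left to right, is a Diels-Alder reaction of a triazine or pyridazine with an alkyne in which dinitrogen leaves in the same kinetic step. From the saddle point the path followed at this level leads down to the aromatic ring and dinitrogen; at the bicyclic adduct's geometry, far below the saddle point, it crosses a nearly flat shelf, falling only a little, without stopping at a minimum: on this path cycloaddition and loss of dinitrogen are one step. Partner A is `Cl[c:8]1nc[cH:5][n:3][n:7]1`, which bears N3, C5, N7 and C8, and partner B is `[CH:2]#[C:1]Cc1cccc(OC)c1`, which bears C1 and C2.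

Start with what sits on the reacting atoms. Partner A is a six-membered ring with three nitrogens. C8 carries the chlorine, C5 carries a hydrogen, and N7 and N3 are bonded to each other between those two carbons. Partner B is a terminal alkyne. C2 is the end with the hydrogen, and C1 carries the methylene that leads to the methoxy-substituted benzene ring. In the product C8 still holds its chlorine and C1 still holds that methylene, while N7 and N3 have left as dinitrogen. The new ring is again six-membered, now with one nitrogen in it.

Three things are open to a chemist planning this. Do the two carbon-carbon bonds form at the same pace, or does one end of the alkyne get there well ahead of the other? How much of the ring opening has happened by the top of the climb? Which partner supplies electrons?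

Take the geometry of the top. The optimised saddle point has lengths of 2.12 Å for C8-C2 and 2.17 Å for C5-C1 and 1.39 Å for C8-N7 and 1.38 Å for N3-C5 at the transition state. In partner A those ring bonds began with C8-N7 measuring 1.33 Å at the reactant end of the path and N3-C5 measuring 1.33 Å. By bond order is meant the Wiberg bond order in the IAO basis, by charge the IAO charge, at B3LYP-D3(BJ)/def2-SVP. Counted over the whole path, C8-C2 has made 27% of its change in bond order at the transition state, and C5-C1 has made 25% of its change in bond order. For the ring bonds, C8-N7 has made 16% of its change in bond order, and N3-C5 has made 16% of its change in bond order. On the pace of each pair, along the path C8-C2 and C5-C1 change together, and along the path C8-N7 and N3-C5 change together. Between the pairs, along the path C8-N7 lags behind C8-C2, and along the path N3-C5 lags behind C8-C2. The path runs in two stages through a single transition state, with no minimum between them. Placing the saddle point between the two ends, this is an early transition state, and the four forming and breaking bonds have made 21% of their change in bond order on average at the transition state.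

The motion over the top belongs to a single imaginary frequency of 528i cm-1. Which bonds carry that motion? Of the stretching of the four forming and breaking bonds in the imaginary mode, C8-C2 makes up 52%, and of the stretching of the four forming and breaking bonds in the imaginary mode, C5-C1 makes up 45%.

Now the electrons. Partner B has given up 0.09 e of charge at the transition state, and partner A has taken up 0.09 e of charge at the transition state. Which pairing of frontier orbitals lies closer in energy? The gap from the HOMO of partner A to the LUMO of partner B at B3LYP-D3(BJ)/def2-SVP, 6.8 eV, is larger than the gap from the HOMO of partner B to the LUMO of partner A at B3LYP-D3(BJ)/def2-SVP, 3.4 eV.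

That leaves the height of the climb. Energies are given in free energy (low modes after Grimme, 1 M) at ωB97M-V/def2-TZVP//B3LYP-D3(BJ)/def2-SVP in the gas phase and a barrier is counted from the separated molecules, unless something else is named. In the calculation, reaching the saddle point costs a 34.3 kcal/mol barrier above the separated molecules, in free energy (low modes after Grimme, 1 M) at ωB97M-V/def2-TZVP//B3LYP-D3(BJ)/def2-SVP in the gas phase. What does a solvent do to that climb? Going from the gas phase to the SMD (solvation model based on density) continuum model of acetonitrile at B3LYP-D3(BJ)/def2-SVP, in electronic energy, raises the barrier, counted from the separated molecules, by 3.1 kcal/mol. And where does the step end? The calculation ends the step at a reaction energy of -99.7 kcal/mol between the separate, relaxed molecules of the two sides, in free energy (low modes after Grimme, 1 M) at ωB97M-V/def2-TZVP//B3LYP-D3(BJ)/def2-SVP in the gas phase.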